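`COC(=O)O[C:3]1=[CH:4][C@@H:2](c2ccccc2)[S:7](=O)(=O)[CH2:5]1`

The reactant is a five-membered ring that holds one sulfur atom. In this ring C2 carries a phenyl group and a hydrogen, and it stands between S7 and C4. C3 carries the oxygen of a methyl carbonate group and is joined to C4 by the double bond of the ring. C5 is a methylene group that links C3 to S7, and S7 carries two oxygens. Drawn with its labels, the step is `COC(=O)O[C:3]1=[CH:4][C@@H:2](c2ccccc2)[S:7](=O)(=O)[CH2:5]1>>COC(=O)O[C:3](/[CH:4]=[CH:2]\c1ccccc1)=[CH2:5].O=[S:7]=O`. The step drawn here, read from left to right, is a cheletropic loss of sulfur dioxide from a 3-sulfolene to a diene.

Reading the two sides against each other gives the list of changes. C2-S7 and C5-S7 break, and the sulfur leaves with both of its oxygens as a separate molecule. C2-C4 rises to a double bond, C3-C5 rises to a double bond, and C4-C3 drops to a single bond. On the product side the phenyl group stays on C2, the carbonate oxygen stays on C3, and C5 is a terminal methylene group.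

From the structures one would expect the two breaking bonds to differ. The forecaster reasoned that the phenyl group on C2 would delocalise the radical or carbanion-like character developing there as C2-S7 stretches. It reasoned that nothing comparable would stabilise charge or spin at C5. The forecaster expected C2-S7 to lengthen first, with C5-S7 following. The forecaster mistakenly thought that the electron pairs of both bonds would flow into the new carbon-carbon pi bonds, whereas one pair leaves with the sulfur as its lone pair. It expected both bonds to break over one transition state with no intermediate, which would make the path a single stage. For the height of the climb, the forecaster reasoned that the ring would have to flatten and both bonds would have to stretch. It expected benzylic weakening at C2 and the conjugated styryl product to trim that cost somewhat. In the forecaster's view the oxygen on C3 would lower the barrier only slightly. The forecaster pictured a transition state with one bond largely broken, the other clearly stretched and the diene partly formed. It judged that state to be central between reactant and product.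

The path can now be followed from the reactant end. The level is B3LYP-D3(BJ)/def2-SVP in the gas phase and the energies are given in electronic energy, unless something else is named; a barrier is counted from the minimum at the reactant end of the path. Bond orders are Wiberg bond orders in the IAO basis and charges are IAO charges. The bonds to watch are the two that join S7 to the ring. 23% into the stretch of the path in which the bonds change, the electronic energy at B3LYP-D3(BJ)/def2-SVP in the gas phase stands at 11.1 kcal/mol above the minimum at the reactant end of the path; C2-S7 is 2.16 Å long (bond order 0.50), C5-S7 is 1.92 Å long (0.67).

Where does the transition state lie? The transition state comes at 56% of the stretch of the path in which the bonds change. How do the two bonds to S7 stand at that point? 56% into the stretch of the path in which the bonds change, the electronic energy at B3LYP-D3(BJ)/def2-SVP in the gas phase stands at 18.8 kcal/mol above the minimum at the reactant end of the path; C2-S7 is 2.53 Å long (bond order 0.23), C5-S7 is 2.20 Å long (0.41). In the calculation this path has an 18.8 kcal/mol barrier in electronic energy above the minimum at the reactant end of the path at B3LYP-D3(BJ)/def2-SVP in the gas phase. Beside it stands a 34.0 kcal/mol barrier in electronic energy above the minimum at the reactant end of the path at ωB97M-V/def2-TZVP//B3LYP-D3(BJ)/def2-SVP in the gas phase. On the height of the climb, the blind forecast of 31.0 kcal/mol for the barrier in electronic energy above the minimum at the reactant end of the path at B3LYP-D3(BJ)/def2-SVP in the gas phase was 12.2 kcal/mol too high. The blind forecast that the transition state would be central holds: judged by how far the bond changes have come, the transition state is central. As for the profile, the forecast that the path would run in one stage holds: the path has a single stage.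

Do the two bonds to S7 change together or one after the other? The forecast that C2-S7 would change before C5-S7 along the path has the numbers leaning in its favour: they put C2-S7 ahead, though not by enough on every measure for a firm call.

Past the transition state, the same two bonds are again the place to look. 75% into the stretch of the path in which the bonds change, the electronic energy at B3LYP-D3(BJ)/def2-SVP in the gas phase stands at 16.1 kcal/mol above the minimum at the reactant end of the path; C2-S7 is 2.69 Å long (bond order 0.11), C5-S7 is 2.42 Å long (0.22). At 75% of that stretch the path is not yet at its end: the energy there lies 14.7 kcal/mol above the minimum at the product end of the path. The calculation gives a reaction energy of 1.4 kcal/mol in electronic energy between the minima at the two ends of the path at B3LYP-D3(BJ)/def2-SVP in the gas phase. This step's reaction energy is better taken from ωB97M-V/def2-TZVP, which on the same geometries gives +15.1 kcal/mol.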